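`CC(=O)c1cc[n:1]cc1.C[C@:5]1(C(F)(F)F)[O:3][O:6]1`

Look first at N1: it bears no substituent, and an acetyl group sits across the ring from it. On the partner, C5 carries a methyl group and a trifluoromethyl group. C5 is bonded to both O3 and O6, and O3 is bonded to O6, which closes a three-membered ring.

Here is the step as drawn: `CC(=O)c1cc[n:1]cc1.C[C@:5]1(C(F)(F)F)[O:3][O:6]1>>CC(=O)c1cc[n+:1]([O-:3])cc1.C[C:5](C(F)(F)F)=[O:6]`.

As drawn, from left to right, this step is an oxidation of a pyridine at nitrogen to its N-oxide by a dioxirane.

Which oxygen travels? The labels tell you: N1-O3 forms, O3-O6 breaks, O3-C5 breaks, and O6-C5 rises to a double bond.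

What would you forecast from these structures alone? The forecaster pictured the lone pair on N1 attacking O3. It reasoned that the trifluoromethyl group on C5 would make O3 a much better electrophile. It reasoned that the acetyl group would weaken the pyridine as a donor and would raise the barrier somewhat. The forecaster concluded that the dioxirane side should outweigh the pyridine side. For the energy of the whole step, the forecaster reasoned that a weak oxygen-oxygen single bond would give way to a strong carbon-oxygen double bond. It judged that the new nitrogen-oxygen bond would be only moderately strong. It expected the step to run strongly downhill.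

To fix the terms, unless something else is named, an energy here is an electronic energy at ωB97M-V/def2-TZVP on geometries from B3LYP-D3(BJ)/def2-SVP in the gas phase and a barrier is counted from the separated molecules. So how high is the barrier? The calculation gives a 14.1 kcal/mol barrier at ωB97M-V/def2-TZVP//B3LYP-D3(BJ)/def2-SVP in the gas phase, in electronic energy, above the separated molecules. The blind forecast of 11.0 kcal/mol for the barrier in electronic energy above the separated molecules at ωB97M-V/def2-TZVP//B3LYP-D3(BJ)/def2-SVP in the gas phase proved 3.1 kcal/mol too low.

Now change the kind of energy and keep the saddle point. Zero-point energy brings a 14.1 kcal/mol barrier at ωB97M-V/def2-TZVP//B3LYP-D3(BJ)/def2-SVP in the gas phase, in electronic energy with zero-point energy, above the separated molecules. Enthalpy brings a 14.2 kcal/mol barrier at ωB97M-V/def2-TZVP//B3LYP-D3(BJ)/def2-SVP in the gas phase, in enthalpy, above the separated molecules. And free energy? You get a 26.3 kcal/mol barrier at ωB97M-V/def2-TZVP//B3LYP-D3(BJ)/def2-SVP in the gas phase, in free energy (harmonic, 1 atm), above the separated molecules. The treatment of the low modes then brings a 27.6 kcal/mol barrier at ωB97M-V/def2-TZVP//B3LYP-D3(BJ)/def2-SVP in the gas phase, in free energy (low modes after Grimme, 1 atm), above the separated molecules.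

What is left to choose? The standard state of a free energy for a dissolved species is the fixed reference concentration to which that free energy refers. The saddle point now shows a 24.4 kcal/mol barrier at ωB97M-V/def2-TZVP//B3LYP-D3(BJ)/def2-SVP in the gas phase, in free energy (harmonic, 1 M), above the separated molecules. With the low modes treated in the same way, it shows a 25.7 kcal/mol barrier at ωB97M-V/def2-TZVP//B3LYP-D3(BJ)/def2-SVP in the gas phase, in free energy (low modes after Grimme, 1 M), above the separated molecules.

Next, hold the geometries and change the method. With the saddle point and the minima on both sides kept as optimised at B3LYP-D3(BJ)/def2-SVP, the barrier in electronic energy above the separated molecules in the gas phase comes to 2.7 kcal/mol at B3LYP-D3(BJ)/def2-SVP, 17.3 kcal/mol at M06-2X/def2-TZVP, 6.9 kcal/mol at PBE0-D3(BJ)/def2-SVP, 9.2 kcal/mol at PBE0-D3(BJ)/def2-TZVP and 14.1 kcal/mol at ωB97M-V/def2-TZVP. Take the shifts one at a time, starting from the geometry's own level. Going from B3LYP-D3(BJ)/def2-SVP to PBE0-D3(BJ)/def2-SVP//B3LYP-D3(BJ)/def2-SVP, in electronic energy in the gas phase, raises the barrier, counted from the separated molecules, by 4.2 kcal/mol. Likewise, going from B3LYP-D3(BJ)/def2-SVP to PBE0-D3(BJ)/def2-TZVP//B3LYP-D3(BJ)/def2-SVP, in electronic energy in the gas phase, raises the barrier, counted from the separated molecules, by 6.5 kcal/mol. And going from B3LYP-D3(BJ)/def2-SVP to M06-2X/def2-TZVP//B3LYP-D3(BJ)/def2-SVP, in electronic energy in the gas phase, raises the barrier, counted from the separated molecules, by 14.6 kcal/mol.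

What about the medium? At B3LYP-D3(BJ)/def2-SVP, in electronic energy, a conductor-like polarizable continuum model of toluene in place of the gas phase lowers the barrier, counted from the separated molecules, by 4.0 kcal/mol. Alongside that, at B3LYP-D3(BJ)/def2-SVP, in electronic energy, the SMD (solvation model based on density) continuum model of toluene in place of the gas phase lowers the barrier, counted from the separated molecules, by 3.1 kcal/mol. At B3LYP-D3(BJ)/def2-SVP, in electronic energy, a conductor-like polarizable continuum model of acetonitrile in place of the gas phase lowers the barrier, counted from the separated molecules, by 7.8 kcal/mol. Alongside that too, at B3LYP-D3(BJ)/def2-SVP, in electronic energy, the SMD (solvation model based on density) continuum model of acetonitrile in place of the gas phase lowers the barrier, counted from the separated molecules, by 6.6 kcal/mol.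

Where does the step lead? The step has a reaction energy of -41.0 kcal/mol at B3LYP-D3(BJ)/def2-SVP in the gas phase, in electronic energy, between the minima at the two ends of the path. It shows a reaction energy of -34.4 kcal/mol at ωB97M-V/def2-TZVP//B3LYP-D3(BJ)/def2-SVP in the gas phase, in electronic energy, between the minima at the two ends of the path. It ends with a reaction energy of -29.5 kcal/mol at ωB97M-V/def2-TZVP//B3LYP-D3(BJ)/def2-SVP in the gas phase, in electronic energy, between the separate, relaxed molecules of the two sides. The blind forecast of -50.0 kcal/mol for the reaction energy in electronic energy between the separate, relaxed molecules of the two sides at ωB97M-V/def2-TZVP//B3LYP-D3(BJ)/def2-SVP in the gas phase proved 20.5 kcal/mol too low.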